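`Br[c:9]1o[cH:1][cH:4][cH:8]1.COC(=O)[C:6](F)=[CH2:3]`

Six atoms carry all the change here: C9, C8, C4 and C1 of the bromofuran `Br[c:9]1[cH:8][cH:4][cH:1]o1`, and C3 and C6 of the fluoroacrylate `[CH2:3]=[C:6](F)C(=O)OC`. At the saddle point these reacting atoms form a ring of six, in the exo arrangement, with the ester carbonyl group s-cis to the C3-C6 double bond.

Reading the drawn structures forward is simple enough. C9 bears the bromine and sits next to the ring oxygen; C1 is the carbon on the other side of that oxygen. C3 is the methylene end of the alkene, and C6 bears both the fluorine and the ester group. C9-C3 forms and C1-C6 forms. C8-C4 rises to a double bond. C9-C8 drops to a single bond, as does C4-C1, as does C3-C6. What comes out is the oxygen-bridged bicycle `COC(=O)[C@:6]1(F)[CH2:3][C@@:9]2(Br)[CH:8]=[CH:4][C@@H:1]1O2`, with the bromine at the bridgehead C9 and with C6 joined to the other bridgehead, C1.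

For somebody who wants to use a computed barrier, two questions are open. How high is the climb from the two separate molecules to this saddle point? And how far does that number depend on the level at which the energy is evaluated, once the structures are fixed? The saddle point and the minima on both sides were optimised at B3LYP-D3(BJ)/def2-SVP, and every other level is a single energy evaluation on those structures. A word on conventions: what follows is electronic energy at B3LYP-D3(BJ)/def2-SVP in the gas phase wherever nothing else is named, with each barrier counted from the separated molecules.

At the geometry's own level the calculation finds a barrier of 15.8 kcal/mol in electronic energy above the separated molecules at B3LYP-D3(BJ)/def2-SVP in the gas phase. The next level in line returns a barrier of 23.9 kcal/mol in electronic energy above the separated molecules at B3LYP/6-31G(d)//B3LYP-D3(BJ)/def2-SVP in the gas phase. With the third level the step has a barrier of 15.1 kcal/mol in electronic energy above the separated molecules at B3LYP-D3(BJ)/6-31G(d)//B3LYP-D3(BJ)/def2-SVP in the gas phase. The fourth level yields a barrier of 19.8 kcal/mol in electronic energy above the separated molecules at ωB97M-V/def2-TZVP//B3LYP-D3(BJ)/def2-SVP in the gas phase.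

Now the reaction energies, in the same order. The geometry's own level has a -11.8 kcal/mol reaction energy in electronic energy between the separate, relaxed molecules of the two sides at B3LYP-D3(BJ)/def2-SVP in the gas phase. Next comes a -5.6 kcal/mol reaction energy in electronic energy between the separate, relaxed molecules of the two sides at B3LYP/6-31G(d)//B3LYP-D3(BJ)/def2-SVP in the gas phase. Then there is a -14.0 kcal/mol reaction energy in electronic energy between the separate, relaxed molecules of the two sides at B3LYP-D3(BJ)/6-31G(d)//B3LYP-D3(BJ)/def2-SVP in the gas phase. The fourth evaluation comes out as a -16.8 kcal/mol reaction energy in electronic energy between the separate, relaxed molecules of the two sides at ωB97M-V/def2-TZVP//B3LYP-D3(BJ)/def2-SVP in the gas phase.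

That leaves the shifts of the barrier against the geometry's own level. Going from B3LYP-D3(BJ)/def2-SVP to B3LYP/6-31G(d)//B3LYP-D3(BJ)/def2-SVP, in electronic energy in the gas phase, raises the barrier, counted from the separated molecules, by 8.1 kcal/mol. Going from B3LYP-D3(BJ)/def2-SVP to B3LYP-D3(BJ)/6-31G(d)//B3LYP-D3(BJ)/def2-SVP, in electronic energy in the gas phase, moves the barrier, counted from the separated molecules, by 0.8 kcal/mol, which counts as about the same. Going from B3LYP-D3(BJ)/def2-SVP to ωB97M-V/def2-TZVP//B3LYP-D3(BJ)/def2-SVP, in electronic energy in the gas phase, raises the barrier, counted from the separated molecules, by 4.0 kcal/mol.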